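How high is the barrier of this step, `n12c([c:3](nc3-c4ccccc4[C@]4(c13)N(CCC4)CCC)[O-:4])ncc2.[CH3:8][Br:9]>>C1N([C@]2(CC1)c1ccccc1-c1n[c:3](c3n(ccn3)c21)[O:4][CH3:8])CCC.[Br-:9]`, and how long are the two reacting bonds at its transition state?

The forecaster pictured O4 attacking the methyl carbon C8 from the back, with bromide leaving. Look at the drawn structures alongside that thought. On the left, O4 sits on C3 and carries a formal negative charge, and C8 bears three hydrogens and Br9. On the right, O4 is bonded to C8, and bromide stands alone as an anion. So one bond forms, O4-C8, and one breaks, C8-Br9.

The forecaster judged the methyl carbon open to attack and bromide a good leaving group. Then the forecaster argued that the charge on O4 would spread through C3 into the ring nitrogens and the fused ring system. A nucleophile of that kind should have a larger central barrier than a small, hard anion. The forecaster reasoned that a barrier counted from the ion-dipole minimum would be the full central barrier. It expected part of the binding in that minimum to be given up as charge moved toward bromide. Free-energy corrections should be small between two bimolecular associates. The forecaster judged that the transition state should be somewhat early to central. It expected C8-Br9 to be stretched and O4-C8 to remain long there.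

Those were the expectations, so now we can turn to the calculation, one item at a time.

The step is a displacement of halide from an alkyl halide by an aryloxide.

The neural network potential OrbMol v2 gave both geometries and energies. Note that the measure is gas-phase free energy (Grimme's treatment of low modes, 1 atm and 298 K), from the two partners' complex, unless noted.

The step asks for a barrier of 15.8 kcal/mol. The blind forecast of 13.0 kcal/mol for the barrier was 2.8 kcal/mol too low. The barrier comes from one initial conformer.

For the bonds, GFN2-xTB supplied charges and Wiberg bond orders. The three reacting atoms show O4-C8-Br9 at 176° at the saddle. The saddle point carries O4-C8 with a bond order of 0.33 at the transition state and C8-Br9 with a bond order of 0.57, beside C3-O4 with a bond order of 1.42.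

Take O4-C8 next. The computation returns O4-C8 measuring 1.46 Å at the path's end, set against an O4-C8 distance of 2.00 Å at the saddle. The forecast of 2.00 Å for O4-C8 turned out right to the printed digit.

Now for C8-Br9. The optimised structures show C8-Br9 measuring 1.96 Å at the path's start, beside C8-Br9 of length 2.39 Å in the transition state. The forecast of 2.33 Å for C8-Br9 was 0.06 Å too short. The potential imitates ωB97M-V in def2-TZVPD.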